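A: Start from the drawing, `O[CH:8]([CH:6]=[O:5])[CH:9]=[O:4]`. C8 carries a hydroxyl group and two formyl groups. One formyl group is C6 with its hydrogen H6 and its oxygen O5. The other is C9 with its oxygen O4.

B: And the products?

A: `[C-:6]#[O+:5]` and `O/[CH:8]=[CH:9]\[OH:4]`. H6 ends up on O4, so O4-H6 forms. C6-H6 breaks and C8-C6 breaks, which sets C6 and O5 free as carbon monoxide. C9-O4 drops to a single bond, C8-C9 rises to a double bond, and C6-O5 rises to a triple bond.

B: So H6, C6, C8, C9 and O4 make the ring of five atoms at the transition state, and O5 stays outside it. What would one say from the structures alone?

A: A forecaster who saw only the structures expected a high barrier. It reasoned that a ring of five is a tight arrangement for handing over a hydrogen. It thought that the formyl bond to hydrogen would be costly to break. The forecaster judged the help from the hydroxyl group and from the emerging enediol to be limited.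

B: And the sequence?

A: The forecaster reasoned that O4 would become a good place for H6 only as C8-C6 weakens, so it expected C6-H6 to change before O4-H6. The forecaster pictured the hydrogen midway at the transition state, with a central position. It thought that the carbon-carbon cleavage would be completed mainly after the hydrogen had crossed, so that the path would run in two stages.

B: Then the conventions, so that we can walk the path.

A: On energies, barriers are counted from the minimum at the reactant end of the path; unless something else is named they are given in electronic energy, in the gas phase, at B3LYP-D3(BJ)/def2-SVP. On bonding, by bond order is meant the Wiberg bond order in the IAO basis, by charge the IAO charge.

B: Take a point in the middle of the stretch and look at all three bonds of the ring.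

A: There H6 still sits between C6 and O4, and at 49% of the stretch of the path in which the bonds change the electronic energy at B3LYP-D3(BJ)/def2-SVP in the gas phase is 39.4 kcal/mol above the minimum at the reactant end of the path, with O4-H6 at 1.61 Å (bond order 0.14), C6-H6 at 1.16 Å (0.75), C8-C6 at 2.20 Å (0.37). C8-C6 is thus largely broken before H6 has crossed, so the forecast that this cleavage would come mainly afterwards does not hold.

B: Where is the top from there?

A: On the calculated path the transition state lies at 55% of the stretch of the path in which the bonds change. About its position, the blind forecast that the transition state would be central holds: judged by how far the bond changes have come, the transition state is central.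

B: How do the three bonds stand against each other at that top?

A: Of the two bonds to hydrogen, at the transition state, O4-H6 and C6-H6 are about equally far along. For the carbon-carbon bond, C8-C6 is further along than O4-H6 at the transition state.

B: What about the sequence of the two bonds to H6 along the path, then?

A: Concerning that sequence, the blind forecast that C6-H6 would change before O4-H6 along the path stays open: the calculation does not settle it.

B: And the form of the path as a whole?

A: The forecast that the path would run in two stages does not hold: along the path the bonds change in one stage.

B: Now the product end. What is left to look at is whether carbon monoxide has come away.

A: Close to the end of the stretch, at 99% of the stretch of the path in which the bonds change the electronic energy at B3LYP-D3(BJ)/def2-SVP in the gas phase is 14.7 kcal/mol above the minimum at the reactant end of the path, with O4-H6 at 0.98 Å (bond order 0.78), C6-H6 at 1.98 Å (0.08), C8-C6 at 2.71 Å (0.04).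

B: The height of the climb, finally.

A: The path's own level yields a barrier in electronic energy above the minimum at the reactant end of the path at B3LYP-D3(BJ)/def2-SVP in the gas phase that comes to 40.8 kcal/mol. A single-point energy on the same geometries gives a barrier in electronic energy above the minimum at the reactant end of the path at ωB97M-V/def2-TZVP//B3LYP-D3(BJ)/def2-SVP in the gas phase that comes to 44.2 kcal/mol.

B: And set against the number given blind?

A: For the height, the blind forecast of 52.0 kcal/mol for the barrier in electronic energy above the minimum at the reactant end of the path at B3LYP-D3(BJ)/def2-SVP in the gas phase was 11.2 kcal/mol too high.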